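`CC(=O)[CH:6]=[N+:8]=[N-:7].COC[C:1]#[CH:9]`

The ring in which the bonds change has five atoms, C6, N8, N7, C9 and C1, and they come from the two molecules of the reaction drawn as `CC(=O)[CH:6]=[N+:8]=[N-:7].COC[C:1]#[CH:9]>>COC[C:1]1=[CH:9][N:7]=[N:8][C@H:6]1C(C)=O`. The step drawn here, read from left to right, is a 1,3-dipolar cycloaddition of a diazo compound to an alkyne.

What do the structures alone settle? In the diazo compound, C6 carries a hydrogen and an acetyl group and is double-bonded to N8, which is double-bonded to N7. N8 bears the positive formal charge and N7 the negative one. In the alkyne, C1 carries the methoxymethyl group, C9 carries a hydrogen, and the two share a triple bond. Two bonds form, C6-C1 and N7-C9. C6-N8 drops to a single bond, and C1-C9 is drawn as a double bond on the product side. At the saddle point between the two ends, the acetyl carbonyl group is s-trans to the reacting C6-N8 double bond.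

The drawing says nothing about energy, and a careful reader has three things to ask. How high is the saddle point? Counted from what? And if the method for the energy changes while the structures stay, does the number stay with them?

The second question needs settling at the outset. Unless the sentence names something else, read every energy as electronic energy at ωB97M-V/def2-TZVP on geometries from B3LYP-D3(BJ)/def2-SVP in the gas phase and every barrier as measured from the separated molecules. For the first question, the calculation gives the step a barrier of 17.7 kcal/mol in electronic energy above the separated molecules at ωB97M-V/def2-TZVP//B3LYP-D3(BJ)/def2-SVP in the gas phase.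

Now the third question, with every structure held fixed and only the method of the energy exchanged. Keeping the structures of the saddle point and of the minima on both sides as B3LYP-D3(BJ)/def2-SVP gave them, the barrier in electronic energy above the separated molecules in the gas phase is 13.5 kcal/mol at B3LYP-D3(BJ)/def2-SVP, 19.2 kcal/mol at B3LYP/6-31G(d), 19.6 kcal/mol at M06-2X/def2-TZVP, 16.6 kcal/mol at ωB97X-D/def2-SVP and 17.7 kcal/mol at ωB97M-V/def2-TZVP.

Each figure still has to be read against the level that supplied the geometries, so a sceptic takes them one at a time. To begin with, going from B3LYP-D3(BJ)/def2-SVP to B3LYP/6-31G(d)//B3LYP-D3(BJ)/def2-SVP, in electronic energy in the gas phase, raises the barrier, counted from the separated molecules, by 5.7 kcal/mol. Next, going from B3LYP-D3(BJ)/def2-SVP to M06-2X/def2-TZVP//B3LYP-D3(BJ)/def2-SVP, in electronic energy in the gas phase, raises the barrier, counted from the separated molecules, by 6.1 kcal/mol. Then, going from B3LYP-D3(BJ)/def2-SVP to ωB97X-D/def2-SVP//B3LYP-D3(BJ)/def2-SVP, in electronic energy in the gas phase, raises the barrier, counted from the separated molecules, by 3.1 kcal/mol.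

One thing remains to be known: where does the step lead, once the ring has closed?

The calculation finds a -41.4 kcal/mol reaction energy in electronic energy between the minima at the two ends of the path at B3LYP-D3(BJ)/def2-SVP in the gas phase.

It also finds a -44.4 kcal/mol reaction energy in electronic energy between the minima at the two ends of the path at ωB97M-V/def2-TZVP//B3LYP-D3(BJ)/def2-SVP in the gas phase.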